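`[BH3-:4][NH3+:5].C1CC([N:2]=[CH2:7])C1>>[BH2:4][NH2:5].C1CC([NH:2][CH3:7])C1`

`[BH3-:4][NH3+:5].N#CC[N:2]=[CH2:7]>>[BH2:4][NH2:5].N#CC[NH:2][CH3:7]`

The pair shown is made of two reactions of a single class: from left to right as drawn, a transfer of two hydrogens from an amine borane to an imine each time.

Same in both members: the left-hand side is the amine borane, with formal charges on B4 and N5, plus an imine whose N2 carries a double bond to the methylene carbon C7. H5 is on N5 and H4 on B4. The right-hand side is the neutral boron-nitrogen molecule, now without H5 and H4, plus a secondary amine. There the former H5 is on N2 and the former H4 on C7, now a methyl carbon. New bonds: H5-N2 and H4-C7. Gone: H5-N5 and B4-H4. C7-N2 drops to a single bond. The one change between the reactions is the group on N2. The cyclobutyl member has a four-membered carbon ring there, joined through one ring carbon. The cyanomethyl member has a methylene carbon there, and that carbon carries the cyano group. On each side the group stands directly on N2, an atom whose bonds change; the cyano group itself lies one carbon further off.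

Which member has the lower, that is the more negative, reaction energy is said only for differences above 1.0 kcal/mol; what is compared throughout is the reaction energy at B3LYP-D3(BJ)/def2-SVP in the gas phase; the four numbers rest on the structures optimised at B3LYP-D3(BJ)/def2-SVP, on which the harmonic frequencies are computed at the same level; for both members the reaction energy is taken between the separate, relaxed molecules of the two sides, right-hand side less left-hand side; free energy is meant at 298.15 K, with each molecule as an ideal gas at 1 atm. The cyclobutyl member has a reaction energy of -31.2 kcal/mol in electronic energy, the cyanomethyl member one of -35.3 kcal/mol; the two differ by 4.1 kcal/mol, with the cyanomethyl member the lower. The cyclobutyl member's reaction energy in free energy amounts to -29.6 kcal/mol, the cyanomethyl member's to -33.5 kcal/mol: a difference of 3.9 kcal/mol, and the cyanomethyl member lies lower. The difference, the cyanomethyl member's reaction energy less the cyclobutyl member's, is itself a reaction energy: that of a formal exchange, the cyanomethyl member's reaction run forwards and the cyclobutyl member's run backwards. As the kind of energy changes, the cyclobutyl member's reaction energy shifts by +1.6 kcal/mol, the cyanomethyl member's by +1.8 kcal/mol; that takes the difference from -4.1 kcal/mol to -3.9 kcal/mol: a change of 0.2 kcal/mol. For 151 pairs from 125 reactions of the class, the median sizes are 2.0 kcal/mol for the shift of a reaction energy and 0.4 kcal/mol for the change of a difference; in eight pairs out of ten the change stays at 0.8 kcal/mol or less; of 95 pairs with a lower member in electronic energy, that member is still the lower in free energy in 83, the other one in none, and the call is too close in 12; this pair is part of that count. Looking ahead to the next pair of this class, the difference in free energy can be put equal to the one in electronic energy, a rule that is off by 0.8 kcal/mol or less eight times out of ten; of the 95 ranked pairs the ranking survives in 83; one reaction energy alone shifts by 2.0 kcal/mol in the median, at least double the 0.4 kcal/mol of a difference; whether the harmonic treatment is right in itself, these counts do not say. In this pair the difference changes by 0.2 kcal/mol, within the rule's 0.8 kcal/mol; the cyanomethyl member stays the lower member, in electronic energy and in free energy.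

How often such an estimate holds was counted on some computed cases of the class; for further cases it may hold less often.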